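`C[C:4]#[N+:9][CH2-:1].C[C:8]#[C:2]c1cccc(C#N)c1`

A methyl group sits on C4 and another on C8. C2 carries a benzene ring, and that ring bears a cyano group. One reactant runs from its methyl group through C4 and N9 to C1. C1 is a methylene end with a negative formal charge, and its neighbour N9 holds a positive formal charge. The triple bond of the other reactant joins C8 and C2. The reaction as drawn is `C[C:4]#[N+:9][CH2-:1].C[C:8]#[C:2]c1cccc(C#N)c1>>C[C:4]1=[N:9][CH2:1][C:2](c2cccc(C#N)c2)=[C:8]1C`. As drawn, from left to right, this step is a 1,3-dipolar cycloaddition of a nitrile ylide to an alkyne.

Two bonds form, C4-C8 and C1-C2. C4-C8 joins the methyl-bearing carbon next to N9 to the methyl-bearing end of the triple bond. C1-C2 joins the methylene end to the end that carries the benzene ring. The product is drawn with a ring of five atoms. On the right of the arrow C8-C2 and C4-N9 each stand as a double bond, where the left side has a triple bond. The methyl groups stay on C4 and C8, and the benzene ring stays on C2. C1 is now a methylene group in the ring, and N9 bears no formal charge. The two drawings leave open the path between them.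

Energies and bond orders come in now. Energies are given in electronic energy at B3LYP-D3(BJ)/def2-SVP in the gas phase, unless something else is named, and a barrier is counted from the complex of the two partners. The bond orders are of Wiberg's kind, in the IAO basis and the charges are IAO charges. The path runs in one stage. Where do C4, C8, C1 and C2 stand on the climb? At 24% of the stretch of the path in which the bonds change the electronic energy at B3LYP-D3(BJ)/def2-SVP in the gas phase is 10.0 kcal/mol above the complex of the two partners, with C4-C8 at 2.40 Å (bond order 0.19), C1-C2 at 2.69 Å (0.12).

Where does the transition state lie? The transition state comes at 29% of the stretch of the path in which the bonds change. Judged by how far the bond changes have come at the transition state, 19% on average (under 40% early, over 60% late), the transition state is early; the per cent of the stretch says where it lies on the way, which is another measure.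

How high is that transition state above the complex? The calculation gives a barrier in electronic energy above the complex of the two partners at B3LYP-D3(BJ)/def2-SVP in the gas phase that comes to 10.2 kcal/mol. Beside it stands a barrier in electronic energy above the complex of the two partners at ωB97M-V/def2-TZVP//B3LYP-D3(BJ)/def2-SVP in the gas phase that comes to 12.3 kcal/mol.

C4 with C8 and C1 with C2 are the pairs to look at again. What distances do they reach once the energy lies under the complex? At 75% of the stretch of the path in which the bonds change the electronic energy at B3LYP-D3(BJ)/def2-SVP in the gas phase is 26.6 kcal/mol below the complex of the two partners, with C4-C8 at 1.79 Å (bond order 0.85), C1-C2 at 2.00 Å (0.73). At 75% of that stretch the path is not yet at its end: the energy there lies 59.1 kcal/mol above the minimum at the product end of the path. Overall the calculation finds a reaction energy of -85.7 kcal/mol in electronic energy between the minima at the two ends of the path at B3LYP-D3(BJ)/def2-SVP in the gas phase.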